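`CC[C:6](=[O:3])/[CH:9]=[C:7](/C)[O:2][C:4](=O)c1ccc(Cl)cc1>>CC/[C:6]([O:3][C:4](=O)c1ccc(Cl)cc1)=[CH:9]/[C:7](C)=[O:2]`

`CC[C:6](=[O:3])/[CH:9]=[C:7](/C)[O:2][C:4](=O)COC(C)=O>>CC/[C:6]([O:3][C:4](=O)COC(C)=O)=[CH:9]/[C:7](C)=[O:2]`

As drawn, from left to right, either reaction is a 1,5-shift of an acyl group between the two oxygens of an enol ester of a 1,3-dicarbonyl compound.

One group is changed between the two structures: the one on C4. The 4-chlorophenyl member has a benzene ring there, with a chlorine on the ring carbon opposite the point of attachment. The acetoxymethyl member has a methylene carbon there, and that carbon is bonded to the oxygen of an acetate.

The rest of the drawing is shared. Each starting molecule is built on a six-carbon chain. The ketone carbon C6 carries an ethyl group and a double bond to O3. C6 is joined to C9, which carries one hydrogen. C9 is double-bonded to C7, and C7 carries a methyl group and O2. O2 links the chain to the carbonyl carbon C4.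

In both reactions the O3-C4 bond forms and the O2-C4 bond breaks. Along the chain, C6-C9 rises to a double bond and C7-O2 rises to a double bond, while O3-C6 drops to a single bond and C9-C7 drops to a single bond. The changed group is attached directly to an atom that gains one bond and loses another.

Each product is again an enol ester. Its ester oxygen is O3 on C6, which keeps the ethyl group, and its ketone carbon is C7, which keeps the methyl group.

For either member a barrier is the height above the reactant at its lowest located minimum; a gap is called only where it is larger than 1.0 kcal/mol; electronic energy and the level B3LYP-D3(BJ)/def2-SVP apply to every barrier here; each structure is the one optimised in the gas phase, with the solvent model added by a single-point calculation. The barriers in the gas phase are 15.4 kcal/mol for the 4-chlorophenyl member and 14.9 kcal/mol for the acetoxymethyl member; the gap, 0.5 kcal/mol, is too close to call. The 4-chlorophenyl member comes to a barrier of 15.5 kcal/mol in a conductor-like polarizable continuum model of acetonitrile, the acetoxymethyl member to one of 14.4 kcal/mol, a gap of 1.1 kcal/mol with the acetoxymethyl member as the lower. The barriers move by +0.1 kcal/mol for the 4-chlorophenyl member and by -0.5 kcal/mol for the acetoxymethyl member between the gas phase and the conductor-like model of acetonitrile; the acetoxymethyl member's barrier less the 4-chlorophenyl member's makes a gap of -0.5 kcal/mol before the change and of -1.1 kcal/mol after, a move of 0.6 kcal/mol. For the 311 pairs counted in this class, which 235 reactions make up, the median size of a barrier's move is 0.5 kcal/mol, that of a gap's move 0.3 kcal/mol; 0.8 kcal/mol or less is the move of eight gaps in ten; the order that is called in the gas phase, in 175 pairs, stands in the conductor-like model of acetonitrile in 149, is turned round in none and is too close to call in 26; this pair is among those counted. For a further pair of this class, what the gap is in the gas phase serves as the estimate in the conductor-like model of acetonitrile, and eight of ten stay within 0.8 kcal/mol of that; the barriers themselves move somewhat further: 0.5 kcal/mol in the median against 0.3 kcal/mol, less than twice as far; these numbers are on the change of medium alone, not on how true the continuum model is. With 0.6 kcal/mol, the move of this pair's gap lies within the allowance of 0.8 kcal/mol; and an order that cannot be called in the gas phase is called in the conductor-like model of acetonitrile: the lower barrier is the acetoxymethyl member's.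

How often such an estimate holds was counted on some computed cases of the class; for further cases it may hold less often.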